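Follow the reaction `C[CH:6]=[N+:7]=[N-:4].CC(C)C[C:1]#[CH:8]>>CC(C)C[C:1]1=[CH:8][N:4]=[N:7][C@H:6]1C` along its path, and say where its transition state lies and how high its barrier is.

Two bonds have to be made, C6-C1 and N4-C8, and none is drawn as broken outright. C6-N7 drops to a single bond. C1-C8 is drawn triple on the left and double on the right. On the left, C6 carries a methyl group and one hydrogen and is doubly bonded to N7, the central nitrogen, which bears the formal plus charge; N4, the terminal nitrogen, bears the formal minus charge. In the alkyne, C1 carries the isobutyl group and C8 carries a hydrogen. Of the two ways to pair these ends, the drawn one joins C6 to C1 and N4 to C8. The atoms C1, C8, N4, N7 and C6 then make up a ring of five atoms in the drawn product, which carries no formal charges. The isobutyl group and the methyl group end up on the neighbouring ring atoms C1 and C6, and C6 is a stereocentre there.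

The step drawn here, read from left to right, is a 1,3-dipolar cycloaddition of a diazo compound to an alkyne.

Distances, bond orders and energies are needed to follow this along the path. The setting, unless another is named: electronic energy, B3LYP-D3(BJ)/def2-SVP, the gas phase, with a barrier measured from the complex of the two partners. Bond orders are Wiberg bond orders in the IAO basis.

The atoms to watch are C6 and C1, which are to be joined, and N4 and C8. The point at 4% of the stretch of the path in which the bonds change has an electronic energy at B3LYP-D3(BJ)/def2-SVP in the gas phase of 10.1 kcal/mol above the complex of the two partners, with 2.61 Å for C6-C1 (bond order 0.07), 2.58 Å for N4-C8 (0.06).

Where does the transition state lie? The transition state lies at 31% of the stretch of the path in which the bonds change. How far have the bond changes come there? Judged by how far the bond changes have come at the transition state, 26% on average (under 40% early, over 60% late), the transition state is early; the per cent of the stretch says where it lies on the way, which is another measure. How high is the barrier? The calculation finds a barrier of 16.6 kcal/mol above the complex of the two partners, in electronic energy at B3LYP-D3(BJ)/def2-SVP in the gas phase. Beside it stands a barrier of 18.7 kcal/mol above the complex of the two partners, in electronic energy at ωB97M-V/def2-TZVP//B3LYP-D3(BJ)/def2-SVP in the gas phase. The path has a single stage.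

C6 and C1, N4 and C8 are the atoms to read once more. At these two pairs, the point at 100% of the stretch of the path in which the bonds change has an electronic energy at B3LYP-D3(BJ)/def2-SVP in the gas phase of 41.5 kcal/mol below the complex of the two partners, with 1.54 Å for C6-C1 (bond order 0.98), 1.54 Å for N4-C8 (1.03).

At 100% of that stretch the path is not yet at its end: the energy there lies 9.6 kcal/mol above the minimum at the product end of the path. The step comes out with a -51.1 kcal/mol reaction energy between the minima at the two ends of the path, in electronic energy at B3LYP-D3(BJ)/def2-SVP in the gas phase.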